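`COC(=O)C[N:1]=[N+:2]=[N-:3].FC(F)[C:8]#[CH:6]>>COC(=O)C[n:1]1[n:2][n:3][cH:6][c:8]1C(F)F`

`COC(=O)C[N:1]=[N+:2]=[N-:3].c1cc([C:8]#[CH:6])ccn1>>COC(=O)C[n:1]1[n:2][n:3][cH:6][c:8]1-c1ccncc1`

The pair shown is made of two reactions of a single class: from left to right as drawn, a 1,3-dipolar cycloaddition of an azide to an alkyne each time.

The single change between the two reactions is the group on C8: a difluoromethyl group in the difluoromethyl member, and in the 4-pyridyl member a 4-pyridyl group, bound through the ring carbon opposite the ring nitrogen. The left-hand side of each member holds two separate molecules. One is an azide, its chain N1, N2, N3 attached through N1 to the methylene carbon of a methyl ester, with a formal positive charge on N2 and a formal negative charge on N3. The other is a terminal alkyne, with C6 as the carbon that bears hydrogen and C8 as the carbon that bears the varied group. The right-hand side of each member is one molecule, a triazole with a five-membered ring. In both members two bonds form, N1-C8 and N3-C6, and these join the azide and the alkyne into that ring. Gone from the right-hand side are the carbon-carbon triple bond between C6 and C8, the cumulated double bonds of the azide chain, and the formal charges on N2 and N3. On the left-hand side the varied group stands directly on C8, an atom of the triple bond. On the right-hand side it stands directly on C8 as well, now a ring carbon bonded to N1, and thus on each side on an atom whose bonds change.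

The level B3LYP-D3(BJ)/def2-SVP and the gas phase are common to the four reaction energies; right-hand side less left-hand side, taken between the separate, relaxed molecules of the two sides: that is either member's reaction energy; which member has the lower, that is the more negative, reaction energy is said only for differences above 1.0 kcal/mol; the four numbers rest on the structures optimised at B3LYP-D3(BJ)/def2-SVP, on which the harmonic frequencies are computed at the same level; free energy is meant at 298.15 K, with each molecule as an ideal gas at 1 atm; where two molecules become one, the free motion of two is traded for vibration in one, and the entropy so lost puts the reaction energy in free energy above the electronic one.

The difluoromethyl member has a reaction energy of -80.7 kcal/mol in electronic energy, the 4-pyridyl member one of -75.0 kcal/mol; the two differ by 5.7 kcal/mol, with the difluoromethyl member the lower.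

For the reaction energy in free energy the calculation returns -61.9 kcal/mol for the difluoromethyl member and -56.5 kcal/mol for the 4-pyridyl member, so that the difluoromethyl member lies 5.4 kcal/mol lower.

The difference, the 4-pyridyl member's reaction energy less the difluoromethyl member's, is itself a reaction energy: that of a formal exchange, the 4-pyridyl member's reaction run forwards and the difluoromethyl member's run backwards.

From electronic energy to free energy, +18.8 kcal/mol is the shift of the difluoromethyl member's reaction energy and +18.5 kcal/mol that of the 4-pyridyl member's; with its sign, the difference is +5.7 kcal/mol before and +5.4 kcal/mol after the change, 0.3 kcal/mol apart.

For 420 pairs from 327 reactions of the class, a pair's difference changes by a median of 0.4 kcal/mol, against 18.2 kcal/mol for a reaction energy alone, both as sizes; in eight pairs out of ten the change is 0.8 kcal/mol or less; ranking is possible in electronic energy for 264 pairs: in free energy the ranking comes out the same in 225, opposite in none, too close to call in 39; that count includes this pair.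

Looking ahead to the next pair of this class, the difference in free energy can be put equal to the one in electronic energy, a rule that is off by 0.8 kcal/mol or less eight times out of ten; the ranking is kept in 225 of 264 ranked pairs; the 0.4 kcal/mol of a difference compares with 18.2 kcal/mol for a reaction energy on its own: at least double; what is measured is the change of the kind of energy, not the error of the harmonic treatment.

In this pair the difference changes by 0.3 kcal/mol, within the rule's 0.8 kcal/mol; and the difluoromethyl member keeps the lower reaction energy from electronic energy to free energy.

How often such an estimate holds was counted on some computed cases of the class; for further cases it may hold less often.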